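The bonds to be made and broken are read off the labelled reaction: `O=[N+]([O-])c1cccc([C@@H:7]2[CH:4]=[CH:8][CH2:5][C:2](=O)[O:1]2)c1>>O=[C:2]=[O:1].O=[N+]([O-])c1cccc(/[CH:7]=[CH:4]/[CH:8]=[CH2:5])c1`.

As drawn, from left to right, this step is a retro-hetero-Diels-Alder loss of carbon dioxide from a 3,6-dihydro-2-pyranone to a diene.

Which bonds are broken? C5-C2 breaks and C7-O1 breaks. Both belong to the ring of the reactant. Once they are gone, C2 and O1 leave as carbon dioxide, and C5 and C7 stay in the carbon chain. No bond forms between atoms that were apart in the reactant.

Which bonds change their order? C5-C8 rises to a double bond, C4-C7 rises to a double bond, and O1-C2 rises to a double bond. C8-C4 drops to a single bond.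

What sits at these atoms in the reactant? The ring has six members: O1, C2, C5, C8, C4 and C7. C2 is a carbonyl carbon, bearing its exocyclic oxygen and bonded to the ring oxygen O1 and to C5. C5 is a methylene carbon that links C2 to C8. C8 and C4 each carry one hydrogen and share the ring's carbon-carbon double bond. C7 is a stereocentre: it bears one hydrogen and an aryl group, a benzene ring with a nitro group meta to C7, and it is bonded to C4 and O1.

What is new in the products? C2 now bears two doubly bonded oxygens, O1 and the old carbonyl oxygen. The open chain of C7, C4, C8 and C5 is a diene. C7 now bears its hydrogen and the aryl group on a double bond drawn trans, and C5 is a methylene end.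

Gas phase, electronic energies, barriers from the reactant at its lowest located minimum; the geometries come from B3LYP-D3(BJ)/def2-SVP.

The barrier of this step: 40.7 kcal/mol at M06-2X/def2-TZVP; 39.9 kcal/mol at ωB97M-V/def2-TZVP; the move, -0.8 kcal/mol.

For that change the class's median is -1.4 kcal/mol over 476 steps computed alike; eight of ten lie between -1.8 kcal/mol and -0.9 kcal/mol; this step lies over the upper end of that span.

What to allow for on a next step of this class computed alike: 0.5 kcal/mol around the barrier at M06-2X/def2-TZVP with the class's median added, as in eight of ten or more of these steps.

Tried on this step: 39.3 kcal/mol expected, 39.9 kcal/mol found at ωB97M-V/def2-TZVP: off by 0.6 kcal/mol, outside the allowance.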